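What does the transition state of `CCC/[C:5](C)=[S+:9]/[O-:4].c1coc([C:6]#[CH:7])n1>>CCC[C@@:5]1(C)[S:9][O:4][C:6](c2ncco2)=[CH:7]1` look like, and how high is the climb to reach it?

Faced with only these structures, the forecaster thought that the propyl and methyl groups on C5 would raise the barrier. Keep that thought in mind while we look at what is drawn, and then we will come back to the rest of its reasoning.

As drawn, from left to right, this step is a 1,3-dipolar cycloaddition of a sulfine (a thiocarbonyl oxide) to an alkyne.

Partner A is `CCC/[C:5](C)=[S+:9]/[O-:4]`, which bears O4, C5 and S9, and partner B is `[CH:7]#[C:6]c1ncco1`, which bears C6 and C7.

Take the atoms one at a time. S9 stands between C5 and O4, and C5 carries the propyl and methyl groups. C6 carries the oxazole ring, and C7 is the terminal alkyne carbon with its hydrogen. Two bonds form, C5-C7 and O4-C6, and a ring of five atoms closes: C5, S9, O4, C6 and C7. C5-S9 drops to a single bond, C7-C6 drops to a double bond, and C5 becomes a stereocentre.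

Now back to the forecaster's reasoning. The forecaster judged a sulfine with two alkyl groups to be a sluggish reactant. It also reasoned that an alkyne is a poorer partner for it than an alkene, and that this too should add to the barrier. The forecaster thought the oxazole ring would polarize the alkyne and make C7 the more electrophilic end. It expected C5-C7 to be a compact contact at the transition state, since that bond would pair the polarized ends. It reasoned that O4-C6 would be the weaker and more polar interaction, and that this distance should stay somewhat longer. It pictured both distances as lying between van der Waals contact and their final bond lengths, and it concluded that the transition state would sit around the middle of the path.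

Now we turn to the calculation and take one question at a time. The first question is geometry: how close have the reacting atoms come at the saddle point?

The optimised structure has a C5-C7 distance of 2.05 Å at the transition state. The forecast of 2.20 Å for C5-C7 is 0.15 Å longer than the calculated value and counts as a hit. Across the ring, the other new contact shows an O4-C6 distance of 2.50 Å. The forecast of 2.35 Å for O4-C6 is 0.15 Å shorter than the calculated value and counts as a hit. For scale, the path ends with a C5-C7 distance of 1.51 Å at the product end of the path and an O4-C6 distance of 1.36 Å.

Distances alone leave open how far the bonding has come, so we need bond orders next. Charges are IAO charges and bond orders are Wiberg bond orders in the IAO basis, at B3LYP-D3(BJ)/def2-SVP. The saddle point carries C5-C7 with a bond order of 0.43 at the transition state and O4-C6 with a bond order of 0.18. Around the rest of the ring stand C5-S9 with a bond order of 1.23, C7-C6 with a bond order of 2.40 and S9-O4 with a bond order of 1.19. C5-C7 has made 43% of its change in bond order, and O4-C6 has made 17% of its change in bond order. On average the two forming bonds stand at 30% of their change in bond order, and the structure has a synchronicity of 0.56 at the transition state. The blind forecast that the transition state would be central does not hold: the saddle point is early. The path has a single stage.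

That leaves the energy, which we can build up piece by piece. What follows is electronic energy at ωB97M-V/def2-TZVP on geometries from B3LYP-D3(BJ)/def2-SVP in the gas phase wherever nothing else is named, with each barrier counted from the complex of the two partners. The first item on the bill is 17.5 kcal/mol of electronic energy to distort partner A into its transition-state shape at B3LYP-D3(BJ)/def2-SVP in the gas phase. Beside it stands 8.6 kcal/mol of electronic energy to distort partner B into its transition-state shape at B3LYP-D3(BJ)/def2-SVP in the gas phase. Once distorted, the two partners meet with an electronic interaction energy of -13.1 kcal/mol between the two distorted partners at the transition state at B3LYP-D3(BJ)/def2-SVP in the gas phase.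

The frontier orbitals are worth a look too. The calculation has the HOMO of partner A at -6.3 eV at B3LYP-D3(BJ)/def2-SVP and the LUMO of partner A at -1.8 eV at B3LYP-D3(BJ)/def2-SVP. Partner B brings the HOMO of partner B at -6.8 eV at B3LYP-D3(BJ)/def2-SVP and the LUMO of partner B at -1.3 eV at B3LYP-D3(BJ)/def2-SVP. The gap from the HOMO of partner A to the LUMO of partner B at B3LYP-D3(BJ)/def2-SVP, 5.0 eV, and the gap from the HOMO of partner B to the LUMO of partner A at B3LYP-D3(BJ)/def2-SVP, 5.0 eV, are about the same.

For the step as a whole, the two ends of the path differ by a reaction energy in electronic energy between the minima at the two ends of the path at ωB97M-V/def2-TZVP//B3LYP-D3(BJ)/def2-SVP in the gas phase that comes to -45.9 kcal/mol.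

Finally, your question about the climb, which can be counted in two ways. One count is a 12.9 kcal/mol barrier in electronic energy above the separated molecules at B3LYP-D3(BJ)/def2-SVP in the gas phase. The other, the count this account rests on, is a 27.4 kcal/mol barrier in electronic energy above the complex of the two partners at ωB97M-V/def2-TZVP//B3LYP-D3(BJ)/def2-SVP in the gas phase. The blind forecast of 23.0 kcal/mol for the barrier in electronic energy above the complex of the two partners at ωB97M-V/def2-TZVP//B3LYP-D3(BJ)/def2-SVP in the gas phase lies 4.4 kcal/mol under the calculated value.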